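Two groups sit on the reacting atoms in `c1ccc([C:6]#[N+:5][S-:8])cc1.CO[C:3]#[CH:1]>>CO[c:3]1[s:8][n:5][c:6](-c2ccccc2)[cH:1]1`: a phenyl ring on C6 and a methoxy group on C3. The step drawn here, read from left to right, is a 1,3-dipolar cycloaddition of a nitrile sulfide to an alkyne. The nitrile sulfide `[S-:8][N+:5]#[C:6]c1ccccc1` is a chain of three atoms, C6, N5 and S8 in that order. C6 bears the phenyl ring and is joined to N5 by a triple bond. N5 carries the formal positive charge. S8, at the other end of the chain, carries the formal negative charge and bears no substituent. The alkyne `[CH:1]#[C:3]OC` offers two carbons, C3 and C1, joined by a triple bond. C3 bears the oxygen of the methoxy group, and that oxygen carries a methyl group. C1 bears one hydrogen and nothing else. Each partner has two different ends: carbon and sulfur on the chain, the methoxy carbon and the hydrogen-bearing carbon on the alkyne. As drawn, C6 pairs with C1 and S8 pairs with C3, so the phenyl-bearing carbon meets the hydrogen-bearing carbon, and the sulfur meets the methoxy-bearing carbon. Two bonds form, C6-C1 and S8-C3, and nothing breaks. C6-N5 and C1-C3, the two triple bonds of the reactants, both become bonds of the new ring. What is new in `CO[c:3]1[cH:1][c:6](-c2ccccc2)[n:5][s:8]1` is a five-membered ring holding all three atoms of the chain and both alkyne carbons. It carries no formal charges, C3 now bears sulfur beside its methoxy group, and C1 keeps its hydrogen.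

Gas phase, electronic energies, barriers from the separated molecules; the geometries come from B3LYP-D3(BJ)/def2-SVP. At B3LYP-D3(BJ)/def2-SVP this step's barrier is 8.0 kcal/mol, at ωB97M-V/def2-TZVP 11.1 kcal/mol: a move by +3.1 kcal/mol. For that change the class's median is +3.9 kcal/mol over 298 steps computed alike; eight of ten lie between +3.2 kcal/mol and +5.3 kcal/mol; this step lies under the lower end of that span. What to allow for on a next step of this class computed alike: 1.4 kcal/mol around the barrier at B3LYP-D3(BJ)/def2-SVP with the class's median added, as in eight of ten or more of these steps. For this step the sum is 11.9 kcal/mol and the barrier at ωB97M-V/def2-TZVP 11.1 kcal/mol: 0.8 kcal/mol apart, within the allowance.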